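`C[NH:3][C@H:6](N)[CH:1]=O`

What has to be made and broken at C1-H3, N3-H3, C6-C1 and C6-N3 in `C[NH:3][C@H:6](N)[CH:1]=O>>C/[N:3]=[CH:6]/N.O=[CH2:1]`? In this step a carbon-hydrogen bond forms, a carbon-carbon bond breaks, a hydrogen-nitrogen bond breaks and a carbon-nitrogen single bond becomes a double bond; the steps of its class, steps that start from one molecule, taken from two public data sets and computed anew, all share this pattern of bonds between the same elements. In the steps of one class the same bonds change and the same ones share an atom; the members have at most 9 non-hydrogen atoms.

What does the reactant carry at these atoms? It is a single open-chain molecule built round C6, a stereocentre as drawn. C6 bears four different groups: one hydrogen, a primary amino group, the secondary amine nitrogen N3 and the aldehyde carbon C1. N3 bears a methyl group and H3. C1 bears its own hydrogen and a double bond to the aldehyde oxygen.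

Where does H3 end up? N3-H3 breaks and C1-H3 forms, so H3 passes from the nitrogen N3 to the aldehyde carbon C1. At the saddle point the reacting atoms H3, N3, C6 and C1 form a ring of four atoms.

What becomes of the chain? C6-C1 breaks, and this parts the reactant into two molecules. C6-N3 rises to a double bond.

What is new in the products? In `C/[N:3]=[CH:6]/N` the new feature is the double bond between N3 and C6: N3 now bears the methyl group and no hydrogen, and C6 bears the amino group and one hydrogen. The other product is formaldehyde, `[CH2:1]=O`, in which C1 now bears the former H3 beside its own hydrogen.

Both barriers count from the minimum at the reactant end of the path, at B3LYP-D3(BJ)/def2-SVP, with geometries and harmonic frequencies of that level, as an ideal gas at 298.15 K and 1 atm; in this class one molecule passes through the saddle point. To the electronic barrier are added the changes in zero-point energy and thermal enthalpy and the entropy term, which is minus the temperature times the change in entropy. -3.4 kcal/mol: that is the correction of this step, whose barrier is 79.9 kcal/mol in electronic energy and 76.5 kcal/mol in free energy. Counted over 163 of the class's steps, the correction has a median of -5.2 kcal/mol; the middle four fifths reach from -7.4 kcal/mol to -3.5 kcal/mol; the step told here lies over that range. With 5.2 kcal/mol taken off, the electronic barrier met the barrier in free energy within 2.2 kcal/mol in at least four of five counted steps; the same serves for a further step of the class. On this step the rule predicts 74.7 kcal/mol, the calculation finds 76.5 kcal/mol, 1.8 kcal/mol away, inside the margin; the margin is the greater distance from the median to an end of the range, so a step past the end nearer the median may still fall inside it.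

How often such an estimate holds was counted on some computed cases of the class; for further cases it may hold less often.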